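What could the forecaster see? It saw the drawn structures, the bonds that change, the level and the medium, and it saw no number of the calculation. The step it was shown is `c1cc(C2OCCO2)[c:5]([N:4]=[N+:9]=[N-:8])[n:7]c1>>c1cc(C2OCCO2)[c:5]2[n:4][n:9][n:8][n:7]2c1`. As drawn, from left to right, this step is an azide-tetrazole ring closure.

The drawing settles the connections. N4 of the azide group is bonded to C5 of a six-membered ring, and N7 is the ring nitrogen bonded to C5. N9 is the middle nitrogen of the azide group and N8 its terminal one. When N7-N8 forms, a five-membered ring closes through C5, N4, N9, N8 and N7. The dioxolane ring stands on the ring carbon next to C5. The drawing cannot say how high the path climbs, how long N7-N8 is at the transition state, or where on the path that point lies.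

The forecaster reasoned that the lone pair of the ring nitrogen would attack the terminal azide nitrogen. It thought the electronics favourable for that attack. It expected the cost to come from bending the azide group and from disturbing the six-membered ring before the new ring was complete. From those costs the forecaster guessed a value for the barrier. The forecaster reasoned that the new bond would still be long at the transition state, with the azide group already bent. It guessed a value for N7-N8 at that point. The forecaster concluded that this distance would lie in the middle of the coordinate, so the transition state would be central.

What has to be known next? A saddle point must exist before anything can be measured at it, and the number of stages on the path must be settled. The saddle point carries a single imaginary frequency of 271i cm-1, and along the path the bonds change in one stage.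

How long is the new bond there? A distance needs its end point, and that is N7-N8 at 1.35 Å at the product end of the path. The distance asked about comes out as N7-N8 at 1.99 Å at the transition state. On this distance, the forecast of 1.98 Å for N7-N8 is 0.01 Å shorter than the calculated value and counts as a hit.

A length is one measure, and the sceptic wants a second one. For that second measure, by bond order is meant the Wiberg bond order in the IAO basis, by charge the IAO charge, at B3LYP-D3(BJ)/def2-SVP. The structure at the saddle point has a bond order of 0.44 for N7-N8 at the transition state, a bond order of 1.18 for C5-N4 and a bond order of 2.10 for N9-N8. N7-N8 has covered 36% of the way to its product bond order. The atoms of the new bond carry charges as well, and the path takes one of them from a charge of -0.31 e on N7 at the reactant end of the path to a charge of -0.18 e on N7 at the transition state. Its partner goes from a charge of -0.13 e on N8 at the reactant end of the path to a charge of -0.07 e on N8 at the transition state.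

Where on the path, then, does the saddle point lie? The blind forecast that the transition state would be central does not hold: this is an early transition state.

The energies remain, and their convention needs stating: unless something else is named, an energy here is an electronic energy at ωB97M-V/def2-TZVP on geometries from B3LYP-D3(BJ)/def2-SVP in the gas phase, and a barrier is counted from the minimum at the reactant end of the path. What separates the azide from the closed ring? For the whole step the calculation reports a reaction energy of -4.9 kcal/mol in electronic energy between the minima at the two ends of the path at ωB97M-V/def2-TZVP//B3LYP-D3(BJ)/def2-SVP in the gas phase. And how high is the climb to the saddle point? The climb comes out as a barrier in electronic energy above the minimum at the reactant end of the path at ωB97M-V/def2-TZVP//B3LYP-D3(BJ)/def2-SVP in the gas phase that comes to 19.7 kcal/mol. The blind forecast of 22.0 kcal/mol for the barrier in electronic energy above the minimum at the reactant end of the path at ωB97M-V/def2-TZVP//B3LYP-D3(BJ)/def2-SVP in the gas phase lies 2.3 kcal/mol over the calculated value.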